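An ethyl group, a methyl group, an acetyl group and a pyridine ring sit on or next to the reacting atoms of this drawing: `CC/[N:1]=[C:3](\c1cccnc1)[N:9](C)[C:4](C)=O>>CC[N:1](/[C:3](c1cccnc1)=[N:9]/C)[C:4](C)=O`. The step drawn here, read from left to right, is a 1,3-shift of an acyl group between the two nitrogens of an amidine.

The reactant is `CC/[N:1]=[C:3](\c1cccnc1)[N:9](C)[C:4](C)=O`. C3 is the amidine carbon, the one atom bonded to both nitrogens. It has a double bond to N1 and a single bond to N9, and its third partner is a carbon of the pyridine ring. That ring has six atoms, one of them a nitrogen, and a single ring carbon stands between this nitrogen and the ring carbon attached to C3. The ring nitrogen is not one of the reacting atoms. N1 carries the ethyl group and has no acyl group on it. N9 has three partners: C3, a methyl group and C4. C4 is the carbon of the acetyl group, and it carries a methyl group of its own and a doubly bonded oxygen, with its remaining bond running to N9. N1 and N9 are therefore separated by the single atom C3, and the acetyl group stands on the nitrogen that has the methyl group. The ethyl group, the pyridine ring and the carbon-oxygen double bond appear unchanged on both sides of the drawing.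

The product is `CC[N:1]([C:4](C)=O)/[C:3](=[N:9]/C)c1cccnc1`. In it, C4-N1 forms and C4-N9 breaks, and N1 now bears the ethyl group and the acetyl group. N9-C3 rises to a double bond, C3-N1 drops to a single bond, and N9 keeps its methyl group as its one substituent.

In this class one molecule passes through the saddle point; level, geometries and harmonic frequencies: B3LYP-D3(BJ)/def2-SVP, gas phase; both barriers count from the reactant at its lowest located minimum. Added here is the change in zero-point energy, the energy that a molecule's vibrations keep even at absolute zero. A correction of -1.3 kcal/mol leads from 30.2 kcal/mol in electronic energy to 28.9 kcal/mol with zero-point energy. 59 reactions of the class are counted: their median correction is -1.7 kcal/mol, and four of five run from -2.0 kcal/mol to -1.4 kcal/mol. For a further reaction of the class: its electronic barrier less 1.7 kcal/mol, margin 0.3 kcal/mol: enough in at least four of five counted reactions. Here: 30.2 kcal/mol less 1.7 kcal/mol leaves 28.5 kcal/mol, against 28.9 kcal/mol computed: 0.4 kcal/mol apart, outside the margin.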